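`C[N+:7](C)([O-:8])[CH2:5][CH2:1]CCl`

Which bonds must be made and broken? H1-O8 forms, and H1-C1 and C5-N7 break, in `C[N+:7](C)([O-:8])[CH2:5][CH2:1]CCl>>C[N:7](C)[OH:8].ClC[CH:1]=[CH2:5]`. As drawn, from left to right, this step is a Cope elimination.

What does the reactant carry at these atoms? The reactant `C[N+:7](C)([O-:8])[CH2:5][CH2:1]CCl` is an amine oxide. N7 bears a formal positive charge, two methyl groups and C5, and O8, bonded to N7, bears a formal negative charge. C5 is a methylene carbon joined to C1. C1 bears H1, a second hydrogen and the chloromethyl group.

What is new in the products? O8 now bears the former H1 and N7 is neutral in the hydroxylamine `CN(C)O`. C1-C5 rises to a double bond in allyl chloride, `[CH2:5]=[CH:1]CCl`. C5 is the methylene end of that double bond, and C1 is its inner carbon, bearing the chloromethyl group.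

The geometries come from B3LYP-D3(BJ)/def2-SVP; the barriers, electronic energies in the gas phase, count from the reactant at its lowest located minimum. This step's barrier reads 26.0 kcal/mol at M06-2X/def2-TZVP and 25.3 kcal/mol at ωB97M-V/def2-TZVP, a move by -0.7 kcal/mol. For that change the class's median is -0.7 kcal/mol over 58 steps computed alike; eight of ten lie between -1.0 kcal/mol and 0.0 kcal/mol; this step lies inside that span. What carries over to a next step computed alike is the barrier at M06-2X/def2-TZVP plus the class's median, with an allowance of 0.7 kcal/mol, as an estimate of the barrier at ωB97M-V/def2-TZVP: it held in eight of ten or more of these steps. On this step itself the barrier at M06-2X/def2-TZVP lies 0.7 kcal/mol from the one at ωB97M-V/def2-TZVP; the median added brings it to 25.3 kcal/mol, 0.0 kcal/mol away: within the allowance. The 58 steps counted include this step.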